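`O=c1o[c:2](-c2ccccc2)[cH:7][cH:9][cH:6]1.[CH:4]#[CH:5]>>O=C1O[C@@:2]2(c3ccccc3)[CH:7]=[CH:9][C@@H:6]1[CH:4]=[CH:5]2`

`O=c1o[c:2](-c2ccccc2)[cH:7][cH:9][cH:6]1.C[C:5]#[CH:4]>>C[C:5]1=[CH:4][C@H:6]2C(=O)O[C@:2]1(c1ccccc1)[CH:7]=[CH:9]2`

The pair shown is made of two reactions of a single class: from left to right as drawn, a Diels-Alder reaction of a 2-pyrone with an alkyne each time.

A single group separates the two reactions: C5 of the alkyne bears a hydrogen atom in the hydrogen member and a methyl group in the methyl member. The left-hand side of each reaction holds the same pyrone with a phenyl group on C2 and an alkyne, which is ethyne in the hydrogen member and propyne in the methyl member. The pyrone ring runs from C2 through C7, C9 and C6 to the carbonyl carbon and then the ring oxygen, which closes back on C2. The right-hand side of each reaction holds one bicyclic molecule. It has two bonds that the left-hand side lacks: C6-C4 and C2-C5 form. No bond is gone between any two atoms. C4-C5, a triple bond on the left-hand side, is a double bond on the right-hand side. In the former pyrone ring, C9-C7 rises to a double bond, while C6-C9 and C7-C2 drop to single bonds. C2 and C6 are now bridgeheads, linked by three bridges of two atoms each: C7 and C9, C4 and C5, and the carbonyl carbon with the ring oxygen. The changed group sits directly on an atom whose bonds change. On the left-hand side it stands on the alkyne carbon C5; on the right-hand side it stands on the same atom, now a double-bonded ring carbon attached to C2.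

Neither the kind of energy nor the level changes: each number is an electronic reaction energy at B3LYP-D3(BJ)/def2-SVP; reactants and products keep their gas-phase structures, and the solvent model is applied to these in a single-point calculation; lower means more negative or less positive, and a lower member is named only where the two differ by more than 1.0 kcal/mol; for both members the reaction energy is taken between the separate, relaxed molecules of the two sides, right-hand side less left-hand side. Taken in the gas phase, the reaction energy is -32.6 kcal/mol in the hydrogen member's case and -30.6 kcal/mol in the methyl member's, so that the hydrogen member lies 2.0 kcal/mol lower. The hydrogen member's reaction energy in a conductor-like polarizable continuum model of acetonitrile amounts to -29.7 kcal/mol, the methyl member's to -27.9 kcal/mol, so that the hydrogen member lies 1.8 kcal/mol lower. The methyl member's reaction energy less the hydrogen member's equals the energy of an exchange on paper, in which the methyl member's reaction runs forwards and the hydrogen member's backwards. Putting the conductor-like model of acetonitrile in place of the gas phase shifts the hydrogen member's reaction energy by +2.9 kcal/mol and the methyl member's by +2.7 kcal/mol; that takes the difference from +2.0 kcal/mol to +1.8 kcal/mol: a change of 0.2 kcal/mol. For 533 pairs from 315 reactions of the class, the median sizes are 2.0 kcal/mol for the shift of a reaction energy and 0.5 kcal/mol for the change of a difference; in eight pairs out of ten the change stays at 0.9 kcal/mol or less; ranking is possible in the gas phase for 414 pairs: in the conductor-like model of acetonitrile the ranking comes out the same in 383, opposite in none, too close to call in 31; this pair is part of that count. In the case of one more pair from this class, the difference in the conductor-like model of acetonitrile can be put equal to the one in the gas phase, a rule that is off by 0.9 kcal/mol or less eight times out of ten; in 383 of the 414 ranked pairs the lower member stays the same; for a single reaction energy the median shift is 2.0 kcal/mol, two times the difference's 0.5 kcal/mol or more; the 0.9 kcal/mol reflects how the differences scatter, not how accurate the continuum model is. Held against that rule, this pair's difference changes by 0.2 kcal/mol, within the rule's 0.9 kcal/mol; in the gas phase as in the conductor-like model of acetonitrile, the lower reaction energy belongs to the hydrogen member.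

How often such an estimate holds was counted on some computed cases of the class; for further cases it may hold less often.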